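Both reactants are five-membered cyclic sulfones, `O=[S:6]1(=O)[CH2:4][C:5](C(F)(F)F)=[CH:1][C@H:8]1c1ccccc1` and `O=[S:6]1(=O)[CH2:4][C:5](C(F)F)=[CH:1][C@@H:8]1c1ccccc1`. S6 carries two oxygens and is bonded to the methylene carbon C4 and to C8, the carbon that bears the phenyl group. C1 and C5 complete the ring, joined by a double bond, and C5 carries the fluorinated group: trifluoromethyl in one member, difluoromethyl in the other. That group is the one change between the two reactions. It stands on neither of the carbons that lose their bond to sulfur. C5 sits next to C4, which does lose that bond, and next to C1, which is joined to C8. The reaction as drawn is the loss of sulfur dioxide: C4-S6 and C8-S6 break, C4-C5 and C1-C8 rise to a double bond, and C5-C1 drops to a single bond. What is left is a diene with the fluorinated group on C5 and the phenyl group on C8.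

The forecaster reasoned that both groups would pull electrons from C5 in the same way. It thought the trifluoromethyl group would pull somewhat harder, but the forecaster judged this a second-order difference at a position beside the breaking bonds. Any charge at C4 was thought to spread over the forming diene, and both groups should stabilise it to an equal degree. The forecaster concluded that the two barriers would be the same, apart from a slight gap.

Barriers are counted from the reactant at its lowest located minimum; unless something else is named they are given in electronic energy, in the gas phase, at ωB97M-V/def2-TZVP//B3LYP-D3(BJ)/def2-SVP. Concerning the two barriers, the blind forecast that the two barriers would come out about the same does not hold: the barrier in electronic energy above the reactant at its lowest located minimum at ωB97M-V/def2-TZVP//B3LYP-D3(BJ)/def2-SVP in the gas phase for the trifluoromethyl member, 30.4 kcal/mol, is higher than that for the difluoromethyl member, 29.2 kcal/mol. The blind forecast of 0.4 kcal/mol for the gap between the two barriers in electronic energy above the reactant at its lowest located minimum at ωB97M-V/def2-TZVP//B3LYP-D3(BJ)/def2-SVP in the gas phase came out 0.8 kcal/mol too small. Set side by side, the barrier in electronic energy above the reactant at its lowest located minimum at ωB97M-V/def2-TZVP//B3LYP-D3(BJ)/def2-SVP in the gas phase of the trifluoromethyl member lies 1.2 kcal/mol above that of the difluoromethyl member.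

Each member has its transition state to look at. The change stands next to C4, so the bond to ask about is C4-S6, set against C8-S6 at the carbon with the phenyl group. Charges are IAO charges and bond orders are Wiberg bond orders in the IAO basis, at B3LYP-D3(BJ)/def2-SVP. At the transition state of the trifluoromethyl member, C4-S6 is less advanced than C8-S6, and at the transition state of the difluoromethyl member, C4-S6 is less advanced than C8-S6.

The next things to compare are the progress of the two breaking bonds and the charges on the atoms that carry them. The two members are about the same in the mean share of their change in bond order that the two breaking bonds have made, the charge on C4, the charge on C8 and the charge on S6, all at the transition state. How evenly the two bonds change is a separate question, and here the synchronicity at the transition state of the trifluoromethyl member, 0.79, is larger than that at the transition state of the difluoromethyl member, 0.70. Along the path, the transition state is central in both members. For the end of the step, the reaction energy in electronic energy between the separate, relaxed molecules of the two sides at ωB97M-V/def2-TZVP//B3LYP-D3(BJ)/def2-SVP in the gas phase for the difluoromethyl member, 14.4 kcal/mol, and that for the trifluoromethyl member, 14.4 kcal/mol, are about the same. Finally, the barrier in electronic energy above the reactant at its lowest located minimum at B3LYP-D3(BJ)/def2-SVP in the gas phase for the difluoromethyl member, 15.3 kcal/mol, and that for the trifluoromethyl member, 16.3 kcal/mol, are about the same.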